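`CCC[C:3](=[O:4])/[CH:8]=[C:1](/C)[O:7][SiH:5](C)C`

A: O7 carries the dimethylsilyl group and is bonded to C1, which also bears a methyl group. C1 is double-bonded to C8, and C8 is joined to C3, which bears a propyl group and the carbonyl oxygen O4.

B: And the whole step?

A: As drawn, it is `CCC[C:3](=[O:4])/[CH:8]=[C:1](/C)[O:7][SiH:5](C)C>>CCC/[C:3]([O:4][SiH:5](C)C)=[CH:8]/[C:1](C)=[O:7]`. Silicon ends on O4: O4-Si5 forms and O7-Si5 breaks. C3-C8 rises to a double bond and C1-O7 rises to a double bond, while O4-C3 drops to a single bond and C8-C1 drops to a single bond.

B: What class of step is that?

A: As drawn, from left to right, this step is a 1,5-shift of a silyl group between the two oxygens of a silyl enol ether of a 1,3-dicarbonyl compound.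

B: What would one expect from the structures alone?

A: The forecaster pictured silicon swinging from one oxygen to the other through a transition state bound to both. It reasoned that silicon tolerates a five-coordinate arrangement and that oxygen donors support it. It expected the bond that breaks to be compensated by the bond that forms. It reasoned that the carbon skeleton would change very little. It expected a barrier beneath that of a shift at carbon.

B: And the two ends of the chain?

A: The forecaster reasoned that they are almost alike, with a methyl group on one and a propyl group on the other. It thought the longer chain would stabilise a carbonyl carbon slightly better than an enol ether carbon. The forecaster expected the product to lie marginally uphill with its carbonyl on the methyl-bearing C1.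

B: On what footing do we compare energies?

A: The level is ωB97M-V/def2-TZVP//B3LYP-D3(BJ)/def2-SVP in the gas phase and the energies are given in electronic energy, unless something else is named; a barrier is counted from the reactant at its lowest located minimum.

B: How high is the saddle point?

A: The calculation gives a 7.3 kcal/mol barrier in electronic energy above the reactant at its lowest located minimum at ωB97M-V/def2-TZVP//B3LYP-D3(BJ)/def2-SVP in the gas phase. Concerning this climb, the blind forecast of 14.0 kcal/mol for the barrier in electronic energy above the reactant at its lowest located minimum at ωB97M-V/def2-TZVP//B3LYP-D3(BJ)/def2-SVP in the gas phase lies 6.7 kcal/mol over the calculated value.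

B: What do other levels make of the same geometries?

A: With the saddle point and the minima on both sides kept as optimised at B3LYP-D3(BJ)/def2-SVP, the barrier in electronic energy above the reactant at its lowest located minimum in the gas phase comes to 7.0 kcal/mol at B3LYP-D3(BJ)/def2-SVP, 5.7 kcal/mol at PBE0-D3(BJ)/def2-SVP, 6.2 kcal/mol at PBE0-D3(BJ)/def2-TZVP, 7.4 kcal/mol at ωB97X-D/def2-SVP and 7.3 kcal/mol at ωB97M-V/def2-TZVP.

B: And each one against the level of the geometries?

A: Going from B3LYP-D3(BJ)/def2-SVP to PBE0-D3(BJ)/def2-SVP//B3LYP-D3(BJ)/def2-SVP, in electronic energy in the gas phase, lowers the barrier, counted from the reactant at its lowest located minimum, by 1.3 kcal/mol.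

B: The same family with the other basis set?

A: Going from B3LYP-D3(BJ)/def2-SVP to PBE0-D3(BJ)/def2-TZVP//B3LYP-D3(BJ)/def2-SVP, in electronic energy in the gas phase, moves the barrier, counted from the reactant at its lowest located minimum, by 0.7 kcal/mol, which counts as about the same.

B: And the remaining one?

A: Going from B3LYP-D3(BJ)/def2-SVP to ωB97X-D/def2-SVP//B3LYP-D3(BJ)/def2-SVP, in electronic energy in the gas phase, moves the barrier, counted from the reactant at its lowest located minimum, by 0.4 kcal/mol, which counts as about the same.

B: Where does the step lead?

A: The path ends with a 0.6 kcal/mol reaction energy in electronic energy between the minima at the two ends of the path at ωB97M-V/def2-TZVP//B3LYP-D3(BJ)/def2-SVP in the gas phase.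

B: And at the level of the geometries?

A: That level has a -0.4 kcal/mol reaction energy in electronic energy between the minima at the two ends of the path at B3LYP-D3(BJ)/def2-SVP in the gas phase.

B: What about the separate molecules?

A: They show a -0.4 kcal/mol reaction energy in electronic energy between the separate, relaxed molecules of the two sides at ωB97M-V/def2-TZVP//B3LYP-D3(BJ)/def2-SVP in the gas phase. The blind forecast of 0.4 kcal/mol for the reaction energy in electronic energy between the separate, relaxed molecules of the two sides at ωB97M-V/def2-TZVP//B3LYP-D3(BJ)/def2-SVP in the gas phase lies 0.8 kcal/mol over the calculated value and counts as a hit.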